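Two bonds have to be made in `COC(=O)[N:7]=[N+:9]=[N-:4].CCC[C:2]#[C:5]C>>CCC[c:2]1[n:7](C(=O)OC)[n:9][n:4][c:5]1C`: N7-C2 and N4-C5. The drawing marks none as broken. N7 is the azide nitrogen that carries the ester group, and N4 is the terminal nitrogen at the other end of the azide chain. On the alkyne, C2 bears the propyl chain and C5 the methyl group. N9 stands between N7 and N4, and C2 stays bonded to C5, so the drawn product holds a ring of five atoms: N7, N9, N4, C5 and C2.

As drawn, from left to right, this step is a 1,3-dipolar cycloaddition of an azide to an alkyne.

Where was the geometry found? The saddle point and the minima on both sides were optimised at B3LYP-D3(BJ)/def2-SVP, and every other level named below is a single point on those geometries. Two questions stay open: how high is the barrier at each level, and what is the reaction energy at each?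

The geometry's own level comes first. Unless something else is named, an energy here is an electronic energy at B3LYP-D3(BJ)/def2-SVP in the gas phase and a barrier is counted from the separated molecules. The climb to the saddle point comes out as a barrier of 14.6 kcal/mol above the separated molecules, in electronic energy at B3LYP-D3(BJ)/def2-SVP in the gas phase. What lies between the two ends of the step? The computed answer is a reaction energy that comes to -67.1 kcal/mol between the separate, relaxed molecules of the two sides, in electronic energy at B3LYP-D3(BJ)/def2-SVP in the gas phase.

Next comes a change of basis set alone, as a single point. What barrier does this single point give? It returns a barrier of 12.9 kcal/mol above the separated molecules, in electronic energy at B3LYP-D3(BJ)/6-31G(d)//B3LYP-D3(BJ)/def2-SVP in the gas phase. And the two ends of the step? For them the calculation has a reaction energy that comes to -68.9 kcal/mol between the separate, relaxed molecules of the two sides, in electronic energy at B3LYP-D3(BJ)/6-31G(d)//B3LYP-D3(BJ)/def2-SVP in the gas phase. How large is the shift in the barrier? Set against B3LYP-D3(BJ)/def2-SVP, B3LYP-D3(BJ)/6-31G(d)//B3LYP-D3(BJ)/def2-SVP lowers the barrier, counted from the separated molecules, by 1.7 kcal/mol; both barriers are in electronic energy in the gas phase.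

The remaining level differs in both functional and basis set, again as a single point. What does the saddle point cost here? The answer is a barrier of 23.2 kcal/mol above the separated molecules, in electronic energy at ωB97X-D/def2-TZVP//B3LYP-D3(BJ)/def2-SVP in the gas phase. The two ends of the step stand at a reaction energy that comes to -64.9 kcal/mol between the separate, relaxed molecules of the two sides, in electronic energy at ωB97X-D/def2-TZVP//B3LYP-D3(BJ)/def2-SVP in the gas phase. What is the shift this time? Set against B3LYP-D3(BJ)/def2-SVP, ωB97X-D/def2-TZVP//B3LYP-D3(BJ)/def2-SVP raises the barrier, counted from the separated molecules, by 8.6 kcal/mol; both barriers are in electronic energy in the gas phase.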